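`Fc1ccccc1[C:6]#[N+:1][S-:8].OC[C:2]#[CH:9]`

Which bonds have to be made and broken between C6, N1 and S8 on one side and C2 and C9 on the other in `Fc1ccccc1[C:6]#[N+:1][S-:8].OC[C:2]#[CH:9]>>OC[c:2]1[c:6](-c2ccccc2F)[n:1][s:8][cH:9]1`?

The step drawn here, read from left to right, is a 1,3-dipolar cycloaddition of a nitrile sulfide to an alkyne.

Two bonds have to be made, and both join the two molecules: C6-C2 forms and S8-C9 forms. No bond has to be broken outright, yet two triple bonds are gone on the product side. The molecule `Fc1ccccc1[C:6]#[N+:1][S-:8]` has a triple bond at C6-N1, with a formal positive charge on N1 and a formal negative charge on S8. Its aryl ring carries fluorine ortho to the ring carbon bonded to C6. The partner `[CH:9]#[C:2]CO` is propargyl alcohol, a terminal alkyne with its triple bond at C2-C9. The product `OC[c:2]1[cH:9][s:8][n:1][c:6]1-c1ccccc1F` is a neutral isothiazole, a five-membered ring that holds one sulfur and one nitrogen side by side and carries no formal charges. Drawn with alternating bonds, that ring has a double bond at C6-N1 and a double bond at C2-C9. The new C6-C2 bond joins the carbon bearing the fluorophenyl group to the carbon bearing the hydroxymethyl group. The new S8-C9 bond ties sulfur to the hydrogen-bearing end of the alkyne.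

For both reaction energies the reactant side's energy is taken off the product side's: a difference between the separate, relaxed molecules of the two sides; the geometries, the harmonic frequencies and the energies all come from one level, B3LYP-D3(BJ)/def2-SVP in the gas phase; throughout this class two molecules become one.

This step has an electronic reaction energy of -81.8 kcal/mol; with zero-point energy it stands at -77.3 kcal/mol: a correction of +4.5 kcal/mol.

Joining two molecules into one turns part of their free motion into vibrations; each vibration holds zero-point energy even at absolute zero, and the product side carries more of that energy.

Over 22,029 computed steps of every class in which two molecules become one (up to 28 non-hydrogen atoms), the median correction is +4.5 kcal/mol, four in five from +3.4 kcal/mol to +5.6 kcal/mol; so a step of no known class is estimated by its electronic reaction energy plus 4.5 kcal/mol, with 1.1 kcal/mol as the margin. That margin comes from the classes counted, most of them cycloadditions, and holds less often outside them.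

The 396 steps counted for this class have their median correction at +4.1 kcal/mol, and four in five of the corrections lie between +3.6 kcal/mol and +4.8 kcal/mol; this step's own correction lies inside that range.

The finer rule puts the reaction energy with zero-point energy of a further step of the class at its electronic reaction energy plus 4.1 kcal/mol, margin 0.7 kcal/mol, as far as that range reaches from the median; neither margin says how accurate a reaction energy is at this level: each measures the spread of the correction.

On this step the rule by the count of molecules gives -77.3 kcal/mol, which is the computed value to the tenth.

Worked with the class's median, -81.8 kcal/mol plus 4.1 kcal/mol comes to -77.7 kcal/mol, 0.4 kcal/mol from the computed -77.3 kcal/mol, inside the class's margin of 0.7 kcal/mol; of the two the rule by the count of molecules lands nearer.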